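Student: Take `C[C@@:5]1(c2cccnc2)[CH2:8][C:7](=O)[O:2]1>>C[C:5](c1cccnc1)=[CH2:8].O=[C:7]=[O:2]`. Which bonds have to change here, and how high is the barrier for this step?

Tutor: Begin with the bonds. Two have to go: C8-C7 breaks and C5-O2 breaks. Two others are made into double bonds: C8-C5 rises to a double bond and O2-C7 rises to a double bond. Those four are all the bonds of the ring as drawn, and no pair of atoms becomes joined that was apart in the reactant.

Now look at the reactant itself. `C[C@@:5]1(c2cccnc2)[CH2:8][C:7](=O)[O:2]1` is a four-membered lactone. Walk round its ring and you meet C5, C8, C7 and O2, and then C5 again. C5 carries a methyl group and a six-membered ring that holds one nitrogen atom, and with C8 and O2 that makes four different neighbours. C8 is a methylene carbon with two hydrogens. C7 is the carbonyl carbon, bonded to C8, to the ring oxygen O2 and, by a double bond, to the carbonyl oxygen. O2 links C7 to C5.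

Then read the other side of the arrow. One molecule goes in and two come out, and nothing enters from outside. `[CH2:8]=[C:5](C)c1cccnc1` is an alkene: C5 still carries the methyl group and the six-membered nitrogen ring, it now has three neighbours, and C8 is a terminal methylene end that still has its two hydrogens. `O=[C:7]=[O:2]` is carbon dioxide, with C7 between O2 and the old carbonyl oxygen. The six-membered nitrogen ring stands outside the lactone ring and comes through the step as drawn, with none of its bonds altered.

That settles what has to happen in the structures. How high the barrier stands is a question for the calculation.

Each number in a solvent rests on single points at the gas-phase geometries, in electronic energy at B3LYP-D3(BJ)/def2-SVP, and is set against the gas phase; the barrier is counted from the minimum at the reactant end of the path; up to 0.5 kcal/mol counts as about the same. For the loss of carbon dioxide from the lactone, the calculation finds a barrier of 31.3 kcal/mol in the gas phase. In acetonitrile the conductor-like model lowers the barrier by 5.8 kcal/mol and SMD lowers it by 5.4 kcal/mol. In toluene the conductor-like model lowers the barrier by 3.0 kcal/mol and SMD lowers it by 2.7 kcal/mol. Of the two solvents in the conductor-like model, acetonitrile gives the lower barrier, by 2.8 kcal/mol. By charge is meant the IAO charge. The labelled atoms are C5, C8, C7 and O2, the atoms of the lactone ring as drawn, and at them C8-C7 breaks, C5-O2 breaks, C8-C5 rises to a double bond and O2-C7 rises to a double bond. At the transition state the labelled atoms bear 0.22 e more charge, signs aside, than at the reactant end of the path. Take 100 steps computed alike whose labelled atoms bear over 0.10 e more charge, signs aside, at the transition state: acetonitrile in the conductor-like model lowers the barrier in 64 of them, leaves it about the same in 20 and raises it in 16; this step is among the 64 with the lower barrier; in SMD acetonitrile lowers this step's barrier.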